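`CCC(=O)/[CH:3]=[CH:5]/[CH2:2][S:4][C:6]#[N:7]`

A ring of six reacting atoms, C3, C5, C2, S4, C6 and N7, carries the bond changes at the saddle point of `CCC(=O)/[CH:3]=[CH:5]/[CH2:2][S:4][C:6]#[N:7]>>CCC(=O)[C@@H:3]([CH:5]=[CH2:2])[N:7]=[C:6]=[S:4]`. As drawn, from left to right, this step is a [3,3]-sigmatropic rearrangement of an allylic cyanate or thiocyanate to an isocyanate or isothiocyanate. In the reactant, S4 is bonded to C2 and to C6, C6 is the carbon of the cyano group, and C3 carries the carbonyl group and is doubly bonded to C5. N7-C3 forms and S4-C2 breaks. C5-C3 drops to a single bond and C6-N7 drops to a double bond, while C2-C5 and C6-S4 each rise to a double bond. The saddle point and the minima on both sides were optimised at B3LYP-D3(BJ)/def2-SVP, and every other level here is a single point on those structures. How high is the barrier at the level of the optimisation, what number does each other level give, and what reaction energy stands beside each barrier?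

The level here is B3LYP-D3(BJ)/def2-SVP in the gas phase and the kind of energy electronic energy, save where another is named; a barrier is measured from the reactant at its lowest located minimum. The step has a barrier of 18.4 kcal/mol in electronic energy above the reactant at its lowest located minimum at B3LYP-D3(BJ)/def2-SVP in the gas phase. Beside it stands a -8.2 kcal/mol reaction energy in electronic energy between the reactant and the product, each at its lowest located minimum at B3LYP-D3(BJ)/def2-SVP in the gas phase. What do the energies read once the dispersion term is set aside? The calculation then gives a barrier of 20.6 kcal/mol in electronic energy above the reactant at its lowest located minimum at B3LYP/def2-SVP//B3LYP-D3(BJ)/def2-SVP in the gas phase. The reaction energy to set beside it is a -7.4 kcal/mol reaction energy in electronic energy between the reactant and the product, each at its lowest located minimum at B3LYP/def2-SVP//B3LYP-D3(BJ)/def2-SVP in the gas phase. At B3LYP-D3(BJ)/def2-SVP, in electronic energy, the D3(BJ) dispersion term lowers the barrier, counted from the reactant at its lowest located minimum, by 2.2 kcal/mol.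

Two further methods remain, each with two basis sets. The next single point yields a barrier of 26.0 kcal/mol in electronic energy above the reactant at its lowest located minimum at M06-2X/6-311+G(d,p)//B3LYP-D3(BJ)/def2-SVP in the gas phase, and the reaction energy is a -3.9 kcal/mol reaction energy in electronic energy between the reactant and the product, each at its lowest located minimum at M06-2X/6-311+G(d,p)//B3LYP-D3(BJ)/def2-SVP in the gas phase. In electronic energy in the gas phase, the change from B3LYP-D3(BJ)/def2-SVP to M06-2X/6-311+G(d,p)//B3LYP-D3(BJ)/def2-SVP raises the barrier, counted from the reactant at its lowest located minimum, by 7.6 kcal/mol. Which numbers belong to the second basis set? The step now has a barrier of 27.0 kcal/mol in electronic energy above the reactant at its lowest located minimum at M06-2X/def2-TZVP//B3LYP-D3(BJ)/def2-SVP in the gas phase, paired with a -3.5 kcal/mol reaction energy in electronic energy between the reactant and the product, each at its lowest located minimum at M06-2X/def2-TZVP//B3LYP-D3(BJ)/def2-SVP in the gas phase. In electronic energy in the gas phase, the change from B3LYP-D3(BJ)/def2-SVP to M06-2X/def2-TZVP//B3LYP-D3(BJ)/def2-SVP raises the barrier, counted from the reactant at its lowest located minimum, by 8.6 kcal/mol.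

The last method takes the same two basis sets in turn. Its single point on the same saddle point yields a barrier of 26.7 kcal/mol in electronic energy above the reactant at its lowest located minimum at ωB97X-D/6-311+G(d,p)//B3LYP-D3(BJ)/def2-SVP in the gas phase, and the minima give a -4.7 kcal/mol reaction energy in electronic energy between the reactant and the product, each at its lowest located minimum at ωB97X-D/6-311+G(d,p)//B3LYP-D3(BJ)/def2-SVP in the gas phase. In electronic energy in the gas phase, the change from B3LYP-D3(BJ)/def2-SVP to ωB97X-D/6-311+G(d,p)//B3LYP-D3(BJ)/def2-SVP raises the barrier, counted from the reactant at its lowest located minimum, by 8.3 kcal/mol. For the final basis set, the calculation has a barrier of 28.1 kcal/mol in electronic energy above the reactant at its lowest located minimum at ωB97X-D/def2-TZVP//B3LYP-D3(BJ)/def2-SVP in the gas phase, together with a -3.7 kcal/mol reaction energy in electronic energy between the reactant and the product, each at its lowest located minimum at ωB97X-D/def2-TZVP//B3LYP-D3(BJ)/def2-SVP in the gas phase. In electronic energy in the gas phase, the change from B3LYP-D3(BJ)/def2-SVP to ωB97X-D/def2-TZVP//B3LYP-D3(BJ)/def2-SVP raises the barrier, counted from the reactant at its lowest located minimum, by 9.7 kcal/mol.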